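The question is which bonds change in `C[CH2:4][O:9]/[N:6]=[CH:2]\O>>C[CH2:4]/[N+:6]([O-:9])=[CH:2]/O`, what sits at the reacting atoms, and what barrier belongs to this step. The bonds that change in this step: a carbon-nitrogen bond forms and a carbon-oxygen bond breaks; the members of its class, steps that start from one molecule, drawn from two public data sets and recomputed here, share this pattern. For the class it counts which bonds change and which of them share an atom, nothing else in the molecule; no member has more than 10 non-hydrogen atoms. C4-N6 has to form and C4-O9 has to break, and these two bonds share C4, the methylene carbon of the ethyl group. The reactant is an oxime ether with a hydroxyl group on its carbon. C4 carries a methyl group and two hydrogens, and O9 stands between C4 and N6. N6 is neutral and has two neighbours, O9 and C2, with a double bond to C2. C2 carries one hydrogen and the hydroxyl group. As drawn, O9 and that hydroxyl group stand on the same side of the double bond. The atoms C4, O9 and N6 make a chain, so the new bond joins the two ends of that chain. The product is a nitrone: N6 now bears the ethyl group through C4 and a formal positive charge, and O9, bonded to N6 alone, bears a formal negative charge. Measured from the minimum at the reactant end of the path, the two barriers share one level, B3LYP-D3(BJ)/def2-SVP in the gas phase, which also gave geometries and harmonic frequencies; in this class one molecule passes through the saddle point. Vibrations keep half a quantum each even at absolute zero: the zero-point energy; its change on the way to the saddle point goes into the barrier. In electronic energy the barrier is 78.0 kcal/mol, with zero-point energy 75.7 kcal/mol: this step's correction comes to -2.3 kcal/mol. 111 steps of the class are counted: their median correction is -1.9 kcal/mol, and four of five run from -2.2 kcal/mol to -1.4 kcal/mol; this step's correction lies under that range. To estimate a further step of this class, take 1.9 kcal/mol off its electronic barrier and expect to be within 0.5 kcal/mol, as for at least four in five counted steps. Here: 78.0 kcal/mol less 1.9 kcal/mol leaves 76.1 kcal/mol, against 75.7 kcal/mol computed: 0.4 kcal/mol apart, inside the margin; the margin is the longer of that range's two sides from the median, so a step beyond the end nearer the median can still lie inside it.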